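Two groups stand beside the reacting atoms in `C1[C@H]2[C@@H:8]([CH:2]=[CH:9]1)[C@H:1]2[CH3:7]>>C1[C@H]([CH:1]=[CH2:7])[CH:8]=[CH:2][CH2:9]1`: a methyl group, C7, on the ring carbon C1, and the double bond C2-C9, joined through C2 to the neighbouring ring carbon C8. In this step a carbon-hydrogen bond forms, a carbon-carbon bond breaks, a carbon-hydrogen bond breaks, two carbon-carbon single bonds become double bonds and a carbon-carbon double bond becomes a single bond; the steps of its class, steps that start from one molecule, taken from two public data sets and computed anew, all share this pattern of bonds between the same elements. Membership goes by the changing bonds and by which of them share an atom, not by what else the molecule bears; the largest member has 10 non-hydrogen atoms. The reactant is a bicyclic hydrocarbon. Its five-membered ring holds C8, C2, C9, an unlabelled methylene carbon bonded to C9 and an unlabelled methine carbon bonded to C8. Its three-membered ring holds C1, C8 and that methine carbon, and the two rings share the bond between C8 and the methine carbon. C1 stands outside the five-membered ring and bears one hydrogen besides the methyl group, of which H7 is one hydrogen. C2, C8 and C9 each bear one hydrogen. In the step, C7-H7 breaks and C9-H7 forms. C1-C8 breaks, which opens the three-membered ring. C7-C1 rises to a double bond, C2-C8 rises to a double bond, and C9-C2 drops to a single bond. At the saddle point the reacting atoms H7, C7, C1, C8, C2 and C9 form a ring of six atoms. The product `[CH2:7]=[CH:1][C@@H]1[CH:8]=[CH:2][CH2:9]C1` is a cyclopentene with a new vinyl group, made of C1 and C7, on the methine carbon, and C9 is now a methylene carbon bearing the former H7. The two barriers told here count from the minimum at the reactant end of the path; in this class one molecule passes through the saddle point; all at B3LYP-D3(BJ)/def2-SVP in the gas phase, the geometries and harmonic frequencies too. A barrier with zero-point energy is the electronic barrier plus the change in the energy that vibrations retain at absolute zero. The electronic barrier of this step, 41.1 kcal/mol, becomes 37.7 kcal/mol with zero-point energy: the correction amounts to -3.4 kcal/mol. The class is counted over 41 steps: their median correction is -4.3 kcal/mol, and four in five of them fall between -5.2 kcal/mol and -3.6 kcal/mol; the step told here lies over that range. The rule to carry over: electronic barrier less 4.3 kcal/mol gives the barrier with zero-point energy, within 0.9 kcal/mol for at least four in five counted steps. Checked on this step itself: 36.8 kcal/mol from the rule, 37.7 kcal/mol from the calculation, a distance of 0.9 kcal/mol, inside the margin; the margin is the greater distance from the median to an end of the range, so a step past the end nearer the median may still fall inside it.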